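`C/[N:9]=[CH:3]/[O:1][CH:2]=O>>C[N:9]([CH:3]=[O:1])[CH:2]=O`

`C/[N:9]=[CH:3]/[O:1][C:2](=O)CC#N>>C[N:9]([CH:3]=[O:1])[C:2](=O)CC#N`

The two reactions shown share their class: either one, taken from left to right as drawn, is a Mumm rearrangement.

One change between the two: C2 bears a hydrogen in the hydrogen member and a cyanomethyl group in the cyanomethyl member. Everything else here goes for both members. Left-hand side: N9, with its methyl group, is double-bonded to C3; C3 is single-bonded to O1; O1 is single-bonded to the carbonyl carbon C2. Right-hand side: N9 holds its methyl group and two carbonyl carbons, C3 and C2. New on the right is N9-C2; gone is O1-C2. C3-O1 rises to a double bond, and C3-N9 drops to a single bond. The varied group sits directly on C2 on both sides, and C2 is an atom whose bonds change. Across C2 its neighbour is O1 on the left and N9 on the right. In the cyanomethyl member, a methylene carbon separates the cyano group from C2.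

Reactants and products keep the structures optimised at B3LYP-D3(BJ)/def2-SVP, at whichever level their energy is computed; a reaction energy is, for both members, the difference between the reactant and the product, each at its lowest located minimum, left-hand side subtracted from right-hand side; which member has the lower, that is the more negative, reaction energy is said only for differences above 1.0 kcal/mol; the four reaction energies are electronic energies, computed for the gas phase.

The hydrogen member's reaction energy at B3LYP-D3(BJ)/def2-SVP amounts to -23.0 kcal/mol, the cyanomethyl member's to -20.2 kcal/mol: the hydrogen member is lower in reaction energy by 2.8 kcal/mol.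

The reaction energies at ωB97M-V/def2-TZVP are -20.7 kcal/mol (the hydrogen member) and -18.3 kcal/mol (the cyanomethyl member); the difference comes to 2.4 kcal/mol, and the lower value belongs to the hydrogen member.

Run the cyanomethyl member's reaction forwards and the hydrogen member's backwards, on paper: the energy of that exchange is the cyanomethyl member's reaction energy less the hydrogen member's.

On going from B3LYP-D3(BJ)/def2-SVP to ωB97M-V/def2-TZVP the reaction energy of the hydrogen member shifts by +2.3 kcal/mol, the one of the cyanomethyl member by +1.9 kcal/mol; the difference was +2.8 kcal/mol and becomes +2.4 kcal/mol: a change of 0.4 kcal/mol.

In this class, where 141 pairs of 117 reactions are counted, one reaction energy shifts by 2.3 kcal/mol and a pair's difference by 0.6 kcal/mol (median sizes); in eight pairs out of ten the difference changes by 1.6 kcal/mol at most; ranking is possible at B3LYP-D3(BJ)/def2-SVP for 100 pairs: at ωB97M-V/def2-TZVP the ranking comes out the same in 94, opposite in 1, too close to call in 5; this pair was itself counted for the class.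

Given a further pair from this class, the difference at ωB97M-V/def2-TZVP can be put equal to the one at B3LYP-D3(BJ)/def2-SVP, a rule that is off by 1.6 kcal/mol or less eight times out of ten; of the 100 ranked pairs the ranking survives in 94; single reaction energies are shifted at least twice as much, 2.3 kcal/mol against 0.6 kcal/mol in the median; agreement between the two settings is counted; the accuracy of either level is a separate matter.

This pair: a change of 0.4 kcal/mol in the difference, within the 1.6 kcal/mol that covers eight pairs in ten; and the hydrogen member keeps the lower reaction energy from B3LYP-D3(BJ)/def2-SVP to ωB97M-V/def2-TZVP.

How often such an estimate holds was counted on some computed cases of the class; for further cases it may hold less often.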